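Start with the bonds in `[N-:1]=[N+:7]=[O:9].CC(C)C[CH:3]=[CH2:8]>>CC(C)C[C@@H:3]1[N:1]=[N:7][O:9][CH2:8]1`: two have to be made, O9-C8 and N1-C3. You can read both off the labels: the oxygen O9 of `[N-:1]=[N+:7]=[O:9]` joins the methylene end C8 of `[CH2:8]=[CH:3]CC(C)C`, and the nitrogen N1 joins C3, the carbon that carries the side chain. And what has to give way? Nothing is cut outright, but O9-N7 drops to a single bond, and C8-C3 drops to a single bond as well. Count around the product and you find a ring of five atoms: C3, N1, N7, O9 and C8.

The step drawn here, read from left to right, is a 1,3-dipolar cycloaddition of nitrous oxide to an alkene.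

The saddle point and the minima on both sides of it were optimised at B3LYP-D3(BJ)/def2-SVP in the gas phase. So two questions are open for you. How high is the barrier on those structures, and how far does the number differ from level to level?

Unless something else is named, an energy here is an electronic energy at B3LYP-D3(BJ)/def2-SVP in the gas phase and a barrier is counted from the separated molecules. The step has a barrier that comes to 23.7 kcal/mol above the separated molecules, in electronic energy at B3LYP-D3(BJ)/def2-SVP in the gas phase. For its two ends you get a -7.7 kcal/mol reaction energy between the separate, relaxed molecules of the two sides, in electronic energy at B3LYP-D3(BJ)/def2-SVP in the gas phase.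

Now keep the structures and change the level. Take B3LYP/6-31G(d): here you find a barrier that comes to 25.8 kcal/mol above the separated molecules, in electronic energy at B3LYP/6-31G(d)//B3LYP-D3(BJ)/def2-SVP in the gas phase, beside a -8.6 kcal/mol reaction energy between the separate, relaxed molecules of the two sides, in electronic energy at B3LYP/6-31G(d)//B3LYP-D3(BJ)/def2-SVP in the gas phase. How large is the shift? From B3LYP-D3(BJ)/def2-SVP to B3LYP/6-31G(d)//B3LYP-D3(BJ)/def2-SVP the barrier, counted from the separated molecules, rises by 2.1 kcal/mol; both barriers are in electronic energy in the gas phase.

What about PBE0-D3(BJ)/def2-SVP? The step then shows a barrier that comes to 24.0 kcal/mol above the separated molecules, in electronic energy at PBE0-D3(BJ)/def2-SVP//B3LYP-D3(BJ)/def2-SVP in the gas phase, along with a -12.6 kcal/mol reaction energy between the separate, relaxed molecules of the two sides, in electronic energy at PBE0-D3(BJ)/def2-SVP//B3LYP-D3(BJ)/def2-SVP in the gas phase. Set that beside the starting level: from B3LYP-D3(BJ)/def2-SVP to PBE0-D3(BJ)/def2-SVP//B3LYP-D3(BJ)/def2-SVP the barrier, counted from the separated molecules, moves by 0.3 kcal/mol: the two values count as about the same; both barriers are in electronic energy in the gas phase.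

Then comes ωB97X-D/def2-SVP, with a barrier that comes to 28.0 kcal/mol above the separated molecules, in electronic energy at ωB97X-D/def2-SVP//B3LYP-D3(BJ)/def2-SVP in the gas phase and a -11.8 kcal/mol reaction energy between the separate, relaxed molecules of the two sides, in electronic energy at ωB97X-D/def2-SVP//B3LYP-D3(BJ)/def2-SVP in the gas phase. From B3LYP-D3(BJ)/def2-SVP to ωB97X-D/def2-SVP//B3LYP-D3(BJ)/def2-SVP the barrier, counted from the separated molecules, rises by 4.3 kcal/mol; both barriers are in electronic energy in the gas phase.

Keep that name and change the basis set: you now read a barrier that comes to 31.3 kcal/mol above the separated molecules, in electronic energy at ωB97X-D/def2-TZVP//B3LYP-D3(BJ)/def2-SVP in the gas phase and a -8.5 kcal/mol reaction energy between the separate, relaxed molecules of the two sides, in electronic energy at ωB97X-D/def2-TZVP//B3LYP-D3(BJ)/def2-SVP in the gas phase. Against the starting level, from B3LYP-D3(BJ)/def2-SVP to ωB97X-D/def2-TZVP//B3LYP-D3(BJ)/def2-SVP the barrier, counted from the separated molecules, rises by 7.6 kcal/mol; both barriers are in electronic energy in the gas phase.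

One level remains, and on the same structures ωB97M-V/def2-TZVP yields a barrier that comes to 28.8 kcal/mol above the separated molecules, in electronic energy at ωB97M-V/def2-TZVP//B3LYP-D3(BJ)/def2-SVP in the gas phase, and for the two ends a -12.0 kcal/mol reaction energy between the separate, relaxed molecules of the two sides, in electronic energy at ωB97M-V/def2-TZVP//B3LYP-D3(BJ)/def2-SVP in the gas phase. And the shift here? From B3LYP-D3(BJ)/def2-SVP to ωB97M-V/def2-TZVP//B3LYP-D3(BJ)/def2-SVP the barrier, counted from the separated molecules, rises by 5.1 kcal/mol; both barriers are in electronic energy in the gas phase.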